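`CC(C)[C@@H]1CC[C@@](C)(O)[C@@H]2CC[C@H]([C:7](C)=[O:1])[C@H]21.[IrH+:5]<-1<-2<-3<-45(<-[NH:3](CC[O:6]5)C)<-[c]5([c]4(C)[c-]1([c]2(C)[c]35C)C)C`

Your ketone is the organic partner, with C7 bonded to O1, to a methyl group and to a carbon of a fused pair of rings, and no bond joins it to Ir5. Here is the step you asked about: `CC(C)[C@@H]1CC[C@@](C)(O)[C@@H]2CC[C@H]([C:7](C)=[O:1])[C@H]21.[IrH+:5]<-1<-2<-3<-45(<-[NH:3](CC[O:6]5)C)<-[c]5([c]4(C)[c-]1([c]2(C)[c]35C)C)C>>CC(C)[C@@H]1CC[C@@](C)(O)[C@@H]2CC[C@H]([C@@H:7](C)[OH:1])[C@H]21.[Ir+:5]<-1<-2<-3<-45([N:3](C)CC[O:6]5)<-[c-]5([c]1(C)[c]4(C)[c]2(C)[c]53C)C`

The step is the reduction of a carbonyl group by an iridium hydride and the amine bound beside it. In the starting complex Ir5 bears pentamethylcyclopentadienyl and an amino alkoxide. H5 sits on Ir5, H3 sits on N3, and a chain of two carbons joins N3 to O6. The structures and energies were computed with OrbMol v2, which is a neural network potential. Arrows mark ligand atoms that lend electrons to the metal, and neighbouring carbons with arrows are held side-on as one unit. The whole is neutral, as the charges drawn on the metal and on its ring cancel. At the start and at the end the two molecules form a single complex. By the drawing, C7-H5 and O1-H3 form, and Ir5-H5 and N3-H3 break.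

The forecaster saw the structures, the type of step, the method and a remark on the start, but no number. The forecaster took the metal for a saturated hydride whose methylated ring and alkoxide arm pushed electron density onto iridium, which made H5 quite hydridic. It judged H5 and H3 well placed to engage the carbonyl together across a ring of atoms, and it pictured a concerted but uneven transfer, with hydride leaving Ir5 for C7 first while O1 was only hydrogen-bonded to H3, and the proton following late, perhaps after the saddle point. The methyl group and branched ring carbon on C7 struck it as making the ketone somewhat hindered and less electrophilic than a simple aldehyde, and it saw the bulky methylated ring clashing slightly with the bicyclic skeleton, while the remote hydroxyl group did little. Counting from a hydrogen-bonded starting minimum, it took the barrier for a modest one. For the overall energy it weighed the new carbon-hydrogen and oxygen-hydrogen bonds against the cost of an electron-poor amido complex, a cost partly repaid by donation from nitrogen to the metal and by hydrogen bonding from the new alcohol, and it settled on a slightly uphill result. At the transition state it pictured Ir5-H5 stretched only modestly and C7-H5 still long.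

Here is what the calculation gave. OrbMol v2 aims to copy ωB97M-V/def2-TZVPD; a small network trained at this level on similar steps corrected its electronic energies. Electronic energies contain no zero-point energy, and a hydrogen moves in this step. The measure is gas-phase electronic energy, from the starting form. The step demands a climb of 24.0 kcal/mol to the saddle point. Just one starting conformer and arrangement of the partners was followed. On the barrier the forecaster said 10.0 kcal/mol, which is 14.0 kcal/mol too low. Counted from the start, the final form is 7.0 kcal/mol higher. The guess for end minus start, 3.0 kcal/mol, turned out 4.0 kcal/mol too low. Just this one step of the cycle was computed.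

Follow H5 first. Ir5-H5 is 1.60 Å in the starting form and 1.89 Å at the top of the barrier. At the top of the barrier C7-H5 is 1.23 Å, in the final form 1.10 Å. Then follow H3. In the starting form N3-H3 is 1.02 Å, at the top of the barrier 1.18 Å. In the final form O1-H3 is 0.98 Å. The hydride still bridges metal and carbon at the transition state, nearer to carbon, while the proton is on the move. No length is given for O1-H3 at the saddle, where the method is less sure. The angle Ir5-H5-C7 is 149° at the top of the barrier. The angle N3-H3-O1 is 168° at the top of the barrier. Now watch the frame. O1-C7 is 1.22 Å in the starting form, 1.33 Å at the top of the barrier and 1.42 Å in the final form. In the starting form Ir5-N3 is 2.16 Å, at the top of the barrier 2.10 Å, in the final form 1.96 Å. Ir5-O6 is 2.02 Å at the top of the barrier, against 2.06 Å in the starting form and 1.96 Å in the final form. Now set the forecast beside these lengths. On C7-H5 at the saddle the forecaster said 1.55 Å, which is 0.32 Å too long. The guess for Ir5-H5 at the saddle point, 1.72 Å, came out 0.17 Å too short.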